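The forecaster could look at the structures, the bonds that change, the level and the medium, and at nothing else: it had no number from the calculation in front of it. The step as drawn is `[CH:3]#[N+:1][CH2-:9].C1C[CH:7]=[CH:5]O1>>C1C[C@@H:7]2[CH:3]=[N:1][CH2:9][C@@H:5]2O1`. The step drawn here, read from left to right, is a 1,3-dipolar cycloaddition of a nitrile ylide to an alkene. Partner A is `[CH:3]#[N+:1][CH2-:9]`, which bears N1, C3 and C9, and partner B is `[CH:7]1=[CH:5]OCC1`, which bears C5 and C7. Reading the drawing, two bonds form, C3-C7 and C9-C5, while C7-C5 drops to a single bond and N1-C3 drops from a triple to a double bond. The product holds two fused five-membered rings, and one of them is the oxygen ring that partner B brings along.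

The forecaster reasoned that a nitrile ylide would be among the most reactive dipoles. It thought that the parent dipole, with nothing attached to get in the way, should have a small intrinsic barrier. It judged the enol ether a poor electronic match for a nucleophilic dipole, and it expected that mismatch to push the barrier up somewhat. The forecaster concluded that the step should stay easy, counted from a weakly bound complex of the two partners.

For the two new bonds, the forecaster argued that C7 would be the nucleophilic carbon of partner B and that C3 would be the electrophilic carbon of partner A. It expected the best orbital contact to lie between those two atoms. It assumed that C9-C5 would be slowed by the ring fusion and by the substitution at C5. The forecaster concluded that C3-C7 should be clearly shorter than C9-C5 at the transition state. It expected that transition state to be early because the step looked easy and the ring closure strongly exothermic.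

Now the height of the step. Unless the sentence names something else, read every energy as electronic energy at ωB97M-V/def2-TZVP on geometries from B3LYP-D3(BJ)/def2-SVP in the gas phase and every barrier as measured from the complex of the two partners. A cheap first figure is a barrier that comes to 7.5 kcal/mol above the separated molecules, in electronic energy at B3LYP-D3(BJ)/def2-SVP in the gas phase. The main figure is a barrier that comes to 14.3 kcal/mol above the complex of the two partners, in electronic energy at ωB97M-V/def2-TZVP//B3LYP-D3(BJ)/def2-SVP in the gas phase. The blind forecast of 10.0 kcal/mol for the barrier in electronic energy above the complex of the two partners at ωB97M-V/def2-TZVP//B3LYP-D3(BJ)/def2-SVP in the gas phase turned out 4.3 kcal/mol too low. Past the saddle point lies a reaction energy of -73.1 kcal/mol between the minima at the two ends of the path, in electronic energy at ωB97M-V/def2-TZVP//B3LYP-D3(BJ)/def2-SVP in the gas phase.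

What goes into the climb? Each partner has to bend into its saddle-point shape, and the electronic distortion energy of partner B at B3LYP-D3(BJ)/def2-SVP in the gas phase, 4.9 kcal/mol, is smaller than that of partner A, 13.1 kcal/mol. Against that cost stands an electronic interaction energy of -10.4 kcal/mol between the two distorted partners at the transition state at B3LYP-D3(BJ)/def2-SVP in the gas phase. On the frontier orbitals, the gap from the HOMO of partner B to the LUMO of partner A at B3LYP-D3(BJ)/def2-SVP, 5.3 eV, is smaller than the gap from the HOMO of partner A to the LUMO of partner B at B3LYP-D3(BJ)/def2-SVP, 6.6 eV.

Then the geometry. The optimised saddle point has a single imaginary frequency of 459i cm-1, and in that structure the calculation places C3-C7 at 2.42 Å at the transition state. The forecast of 2.20 Å for C3-C7 turned out 0.22 Å too short. The other new bond comes out as C9-C5 at 2.42 Å. The forecast of 2.60 Å for C9-C5 turned out 0.18 Å too long. For scale, the finished ring has C3-C7 at 1.51 Å at the product end of the path and C9-C5 at 1.55 Å.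

Lengths alone give a chemist only part of the story, so the bond orders come next. By bond order is meant the Wiberg bond order in the IAO basis, by charge the IAO charge, at B3LYP-D3(BJ)/def2-SVP. The new bonds stand at a bond order of 0.25 for C3-C7 at the transition state and a bond order of 0.25 for C9-C5. Among the bonds already present in the partners, the calculation shows a bond order of 1.58 for C7-C5 and a bond order of 1.42 for N1-C9. Electrons have also begun to cross between the two molecules: partner A has given up 0.04 e of charge at the transition state, and partner B has taken up 0.04 e of charge at the transition state. Along the path the bonds change in one stage, and the saddle point carries a synchronicity of 0.98 at the transition state.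

How far has the step come at this point? C3-C7 has covered 25% of the way to its product bond order at the transition state, and C9-C5 has covered 26% of the way to its product bond order. On average the two forming bonds stand at 26% of their change in bond order. The blind forecast that the transition state would be early holds: the transition state is early.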